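`CC[N-:6]/[N+:1](C)=[N:9]/C.COC(=O)[CH:7]=[CH2:2]`

The ring of reacting atoms at the saddle point has five members, N6, N1, N9, C7 and C2, and all five can be picked out of the reaction as drawn: `CC[N-:6]/[N+:1](C)=[N:9]/C.COC(=O)[CH:7]=[CH2:2]>>CC[N:6]1[N:1](C)[N:9](C)[C@@H:7](C(=O)OC)[CH2:2]1`. The step drawn here, read from left to right, is a 1,3-dipolar cycloaddition of an azimine to an alkene. The azimine is `CC[N-:6]/[N+:1](C)=[N:9]/C`, a chain of three nitrogens. The alkene is `COC(=O)[CH:7]=[CH2:2]`, the methyl ester of acrylic acid. The product is `CC[N:6]1[N:1](C)[N:9](C)[C@@H:7](C(=O)OC)[CH2:2]1`.

Walk along the azimine from one end. N6 carries an ethyl group and the formal negative charge. N1, in the middle, carries a methyl group and the formal positive charge. N9, at the far end, carries a methyl group and is drawn with a double bond to N1, while N6 and N1 are joined by a single bond. Each of the three nitrogens bears one carbon group and none bears hydrogen.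

In the alkene, C7 and C2 are joined by the double bond. C7 bears one hydrogen and the ester group, whose carbonyl carbon is bonded directly to C7. C2 is a methylene end with two hydrogens and no other group.

Two bonds form. N9-C7 is a new bond, joining the methyl-bearing end of the nitrogen chain to the carbon that holds the ester group. N6-C2 is a new bond, joining the ethyl-bearing end of the chain to the methylene carbon. N9-N1 drops to a single bond, and C7-C2 drops to a single bond. N6-N1 is drawn as a single bond on both sides of the arrow. Nothing is lost from either partner: every atom of both molecules ends up in the one product. The formal charges on N6 and N1 are gone in the product as drawn.

That product is a five-membered ring with three nitrogens in a row and two carbons. Each nitrogen keeps its own group. C2 stands between N6 and C7, and C7 holds the ester group and is drawn with one defined configuration. At the saddle point the shape is exo, and the ester's carbonyl group is s-cis to the C7-C2 double bond.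

Energies are electronic, at B3LYP-D3(BJ)/def2-SVP in the gas phase, counted from the complex of the two partners; how far a bond has come means the share made of its change in Wiberg bond order between the path's two ends. 14.0 kcal/mol is the barrier, -21.0 kcal/mol the reaction energy. At the saddle point N9-C7 measures 2.22 Å (bond order 0.34) and N6-C2 measures 1.99 Å (bond order 0.49). There the two forming bonds have come 42% of their way on the mean; in its class, 45 steps computed alike, the median is 39% and eight of ten lie between 35% and 41%: this step lies at the upper edge of that span, within a point of its end. These steps split at their median reaction energy, -26.9 kcal/mol: the more downhill half has its saddle points at a median of 38%, the other half at 40%: in this class the bonds have come less far at the saddle points of the more downhill steps; this step is of the less downhill half. Three classes computed alike, in the order of their median reaction energies, each with that median and with the median of how far the bonds have come at its saddle points: 1,461 steps of the kind a 1,3-dipolar cycloaddition of a nitrile oxide to an alkene: -34.6 kcal/mol, 26%; this step's own class, 45 steps: -26.9 kcal/mol, 39%; 34 steps of the kind a [2+2] cycloreversion of a beta-lactam to an alkene and an isocyanate: +13.8 kcal/mol, 66%. On a next step of this step's class allow for 4 points to either side of the class's median: eight of ten or more of its steps lie within that; less far the more downhill that next step is. At the more reliable ωB97M-V/def2-TZVP the median reaction energy for the 1,3-dipolar cycloaddition of a nitrile oxide to an alkene would be about -45 kcal/mol in place of -34.6 kcal/mol.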